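The bonds I have to account for sit in this step: `C[C@@H:2]1[CH:6]=[C:8](C2CC2)[CH2:1][S:3]1(=O)=O>>C/[CH:2]=[CH:6]/[C:8](C1CC1)=[CH2:1].O=[S:3]=O`. Two bonds have to break, C2-S3 and C1-S3. No new bond joins atoms that were apart. S3 keeps both its oxygens and leaves the carbon skeleton. The ring of five atoms opens into a chain. Along that chain the bonding shifts: C2-C6 rises to a double bond, C8-C1 rises to a double bond, and C6-C8 drops to a single bond.

Now the one change. In `C[C@@H:2]1[CH:6]=[C:8](C2CC2)[CH2:1][S:3]1(=O)=O` the group on C8 is cyclopropyl. In `C[C@@H:2]1[CH:6]=[C:8](O[Si](C)(C)C)[CH2:1][S:3]1(=O)=O` the same position carries trimethylsiloxy. Nothing else differs. C2 still carries its methyl group, and C1 is still a bare methylene end. I check where the varied group stands. C8 holds neither of the breaking bonds. C8 stands next to C1, which loses S3, and two bonds from C2, which loses S3 too.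

That leaves me with questions. What does the swap on C8 do to the barrier? Which breaking bond differs between the two transition states, if either does? What sits on C1 there? Where does each member end up?

I take the barrier now. The setting, unless another is named: electronic energy, ωB97M-V/def2-TZVP//B3LYP-D3(BJ)/def2-SVP, the gas phase, with a barrier measured from the reactant at its lowest located minimum. In the calculation, from the trimethylsiloxy member to the cyclopropyl member the barrier in electronic energy above the reactant at its lowest located minimum at ωB97M-V/def2-TZVP//B3LYP-D3(BJ)/def2-SVP in the gas phase goes up by 3.4 kcal/mol, from 29.4 kcal/mol to 32.8 kcal/mol. Beside that stands the pair at the geometry's own level: the barrier in electronic energy above the reactant at its lowest located minimum at B3LYP-D3(BJ)/def2-SVP in the gas phase for the cyclopropyl member, 18.3 kcal/mol, is higher than that for the trimethylsiloxy member, 15.1 kcal/mol.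

Next I go to the transition states, one bond at a time. Bond orders are Wiberg bond orders in the IAO basis and charges are IAO charges, at B3LYP-D3(BJ)/def2-SVP. The group stands on C8, beside C1. My next bond is C1-S3. How far has it come in each member? The share of its change in bond order that C1-S3 has made at the transition state of the cyclopropyl member, 42%, is larger than that at the transition state of the trimethylsiloxy member, 34%.

I set that against the other breaking bond, one member at a time. At the transition state of the cyclopropyl member, C2-S3 is further along than C1-S3. At the transition state of the trimethylsiloxy member, C2-S3 is further along than C1-S3.

Now I compare C2-S3 across the pair, with the charges at its two ends. The two members are about the same in the share of its change in bond order that C2-S3 has made, the charge on C2 and the charge on S3, all at the transition state. I take that as the finding for that side of the ring and move on.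

Where on the path does each saddle point stand? The transition state is central in both members.

And the far end of the step, with the open chain and the departed S3 unit apart? The reaction energy in electronic energy between the separate, relaxed molecules of the two sides at ωB97M-V/def2-TZVP//B3LYP-D3(BJ)/def2-SVP in the gas phase for the cyclopropyl member, 18.3 kcal/mol, is higher than that for the trimethylsiloxy member, 16.6 kcal/mol.

I come back to C1, the atom beside the change. The charge on C1 at the transition state of the trimethylsiloxy member, -0.41 e, is more negative than that at the transition state of the cyclopropyl member, -0.37 e.

Does the barrier in this pair go with the charge on C1 at the transition state?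

In this pair the lower barrier in electronic energy above the reactant at its lowest located minimum at ωB97M-V/def2-TZVP//B3LYP-D3(BJ)/def2-SVP in the gas phase goes with the more negative charge on C1 at the transition state.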